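`CC(=O)/[CH:7]=[N+:9](/C)[O-:3].C1COC(C[C:2]#[CH:8])O1`

I start with the drawing. The left partner has C7 double-bonded to N9. C7 carries one hydrogen and an acetyl group. N9 carries a methyl group and O3. N9 bears the formal plus charge and O3 the formal minus charge. So C7, N9 and O3 make a chain of three atoms.

The right partner is a terminal alkyne. C8 is the end carbon and carries one hydrogen. C2 is triple-bonded to C8 and carries a methylene group. That methylene links to a carbon of a five-membered ring with two oxygens. That ring carbon stands between both ring oxygens.

I write the step out: `CC(=O)/[CH:7]=[N+:9](/C)[O-:3].C1COC(C[C:2]#[CH:8])O1>>CC(=O)[C@H:7]1[N:9](C)[O:3][C:2](CC2OCCO2)=[CH:8]1`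

As drawn, from left to right, this step is a 1,3-dipolar cycloaddition of a nitrone to an alkyne.

Now I read off the bonds. Two bonds form: C7-C8 and O3-C2. C7-N9 drops to a single bond. C8-C2 is drawn triple on the left and double on the right. The new ring runs C7, N9, O3, C2, C8 and back to C7. C7 keeps its acetyl group, and C8 keeps its hydrogen. The methyl group stays on N9, and the methylene stays on C2. The drawn product carries no formal charges.

I commit to that list and walk the path.

Where does the transition state lie? The transition state lies at 39% of the stretch of the path in which the bonds change.

I need a scale for the bonds now. Bond orders are Wiberg bond orders in the IAO basis and charges are IAO charges.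

Is this transition state early or late? Early or late is judged here by the bond orders: on average the two forming bonds have come 32% of their way at the transition state (early under 40%, late over 60%), which makes it early; the place on the way, in per cent of the stretch, is a second measure.

The path runs in one stage.

Next comes the energy. Here the level is B3LYP-D3(BJ)/def2-SVP in the gas phase, energies are told in electronic energy and a barrier is measured from the complex of the two partners, save where something else is named.

How high is the barrier? The climb comes out as a 16.7 kcal/mol barrier in electronic energy above the complex of the two partners at B3LYP-D3(BJ)/def2-SVP in the gas phase. Beside it stands a 17.9 kcal/mol barrier in electronic energy above the complex of the two partners at ωB97M-V/def2-TZVP//B3LYP-D3(BJ)/def2-SVP in the gas phase.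

I turn to C7-C8 and O3-C2. 51% of the way along the stretch of the path in which the bonds change, the electronic energy at B3LYP-D3(BJ)/def2-SVP in the gas phase lies 14.4 kcal/mol above the complex of the two partners; C7-C8 measures 1.98 Å (bond order 0.54), O3-C2 measures 2.04 Å (0.44).

I stay on those two bonds, C7-C8 and O3-C2. 99% of the way along that stretch, the energy lies at -29.1 kcal/mol; C7-C8 measures 1.55 Å (bond order 0.95), O3-C2 measures 1.46 Å (0.95).

The point at 99% of that stretch is not the path's end: its energy stands 8.8 kcal/mol above the minimum at the product end of the path. The calculation gives a reaction energy of -37.9 kcal/mol in electronic energy between the minima at the two ends of the path at B3LYP-D3(BJ)/def2-SVP in the gas phase.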